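Which bonds have to be made, and which have to be broken, as you read this reaction from left to right: `[CH2:4]=[S+:2][O-:5].CO[C:9]#[CH:6]>>CO[C:9]1=[CH:6][O:5][S:2][CH2:4]1`? As drawn, from left to right, this step is a 1,3-dipolar cycloaddition of a sulfine (a thiocarbonyl oxide) to an alkyne. Take the partners one at a time. On the left you have the sulfine, a chain of three heavy atoms: the methylene carbon C4, the sulfur S2 and the oxygen O5. C4 carries two hydrogens and is drawn with a double bond to S2. S2 carries the formal positive charge and a single bond to O5, and O5 carries the formal negative charge. Its partner is methoxyacetylene. What sits on the triple bond? C6 is the end carbon and bears one hydrogen; C9 is the inner carbon and bears the methoxy group. Now the labels tell you what must change. Two new bonds form: C4-C9 and O5-C6. Which ends meet which? The methylene carbon of the sulfine bonds to the carbon with the methoxy group, and the oxygen of the sulfine bonds to the carbon with the hydrogen. As drawn, nothing has to break outright, and no atom leaves. C4-S2 drops to a single bond, and C9-C6 drops to a double bond. What do you have on the right? A new ring of five atoms, with S2 bonded to O5 and both formal charges gone; C9 keeps its methoxy group, C6 its hydrogen and C4 its two hydrogens. Both barriers are electronic energies in the gas phase, counted from the separated molecules, on geometries from B3LYP-D3(BJ)/def2-SVP. The barrier of this step: 22.6 kcal/mol at M06-2X/def2-TZVP; 22.5 kcal/mol at ωB97M-V/def2-TZVP; the move, -0.1 kcal/mol. The 511 steps of its class computed alike show -0.5 kcal/mol in the median for that change, eight of ten between -1.1 kcal/mol and +0.2 kcal/mol: this step lies inside that span. The class's median move, -0.5 kcal/mol, is small: what counts on a next step of this class computed alike is the allowance: the barrier at M06-2X/def2-TZVP with the median added came within 0.7 kcal/mol of the barrier at ωB97M-V/def2-TZVP in eight of ten or more of these steps. Tried on this step: 22.1 kcal/mol expected, 22.5 kcal/mol found at ωB97M-V/def2-TZVP: off by 0.4 kcal/mol, inside the allowance.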